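`C[S@@:2](=[O:4])[S:8][CH:6](C1CC1)C1CC1`

Sulfur S2 carries a methyl group and a double bond to oxygen O4, and it is singly bonded to a second sulfur, S8. S8 is bonded to carbon C6, which bears two cyclopropyl groups and one hydrogen, H6. S2 is drawn as a stereocentre. The reaction as drawn is `C[S@@:2](=[O:4])[S:8][CH:6](C1CC1)C1CC1>>C[S:2][OH:4].C1CC1[C:6](C1CC1)=[S:8]`. The step drawn here, read from left to right, is a syn elimination of a thiosulfinate over five centres, giving a thiocarbonyl compound and a sulfenic acid. The reactant is a thiosulfinate, and the one molecule splits in two. H6 leaves C6 for O4: the H6-C6 bond breaks and the H6-O4 bond forms. The S8-S2 bond breaks too. At the saddle point the reacting atoms S2, O4, H6, C6 and S8 form a ring of five atoms. C6-S8 rises to a double bond, and C6 now bears S8 and the two cyclopropyl groups alone in `[S:8]=[C:6](C1CC1)C1CC1`. S2-O4 drops to a single bond, and O4 now bears the former H6 in `C[S:2][OH:4]`, while S2 has two neighbours, the methyl carbon and O4. Gas phase, electronic energies, barriers from the reactant at its lowest located minimum; the geometries come from B3LYP-D3(BJ)/def2-SVP. -0.5 kcal/mol: by so much this step's barrier moves from B3LYP/def2-SVP, 13.8 kcal/mol, to B3LYP-D3(BJ)/def2-SVP, 13.3 kcal/mol. The moves of 96 steps computed alike in its class have the median +0.7 kcal/mol; eight of ten of those steps lie between +0.1 kcal/mol and +1.9 kcal/mol: this step lies under the lower end of that span. Here the allowance outweighs the class's median move, +0.7 kcal/mol; for a next step computed alike expect the barrier at B3LYP-D3(BJ)/def2-SVP within 1.2 kcal/mol of its barrier at B3LYP/def2-SVP plus the class's median: of the steps counted, eight of ten or more bear that out. This step's own two misses: 0.5 kcal/mol with nothing added, 1.2 kcal/mol with the median added (14.5 kcal/mol against 13.3 kcal/mol); the second is within the allowance; for this one step adding the median widens the miss; the allowance is the longer of the span's two sides from the median, so a step beyond the end nearer the median can still lie within the allowance. This step belongs to the 96 steps counted. Oxidised sulfur needs a larger basis than def2-SVP. B3LYP-D3(BJ)/def2-SVP puts this step's barrier too low: on the same geometries ωB97M-V/def2-TZVP gives 27.3 kcal/mol.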